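`C[Si](C)(C)C/[N:8]=[C:4](\C)[N:6]=[N+:1]=[N-:5]`

When people quote "the barrier" for a step like this one, which number do they actually mean?

Let us start with the molecule and leave the energies aside for a moment. C4 carries a methyl group and stands between two nitrogens. N8 is joined to it by a double bond as drawn, and N8 also carries a methylene group that leads on to the trimethylsilyl group. N6 is the azide nitrogen bound to C4, N1 is the central azide nitrogen, and N5 is the terminal one. Here is the reaction as drawn: `C[Si](C)(C)C/[N:8]=[C:4](\C)[N:6]=[N+:1]=[N-:5]>>C[Si](C)(C)C[n:8]1[c:4](C)[n:6][n:1][n:5]1`.

As drawn, from left to right, this step is an azide-tetrazole ring closure.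

Compare the two ends. N8 and N5 are unbonded on the left and bonded on the right, and this new bond N8-N5 closes the chain. C4-N6 and N1-N5 end up as bonds of the ring. The ring of the product has five atoms, four of them nitrogen, and the methyl group and the silyl-bearing methylene group stay on it as substituents.

Now to your question. A barrier is a difference between two points: the saddle point and a zero. Throughout this answer the saddle point stays the same. So what can vary? From where is the climb counted, and how high does it come out with each method?

For what follows, energies are given in electronic energy at ωB97M-V/def2-TZVP//B3LYP-D3(BJ)/def2-SVP in the gas phase, unless something else is named, and a barrier is counted from the reactant at its lowest located minimum. On that footing, the calculation finds a barrier in electronic energy above the reactant at its lowest located minimum at ωB97M-V/def2-TZVP//B3LYP-D3(BJ)/def2-SVP in the gas phase that comes to 13.7 kcal/mol.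

Take the starting point next. One molecule takes part here. The path has a minimum at its reactant end, and that minimum is a starting point of its own. That zero yields a barrier in electronic energy above the minimum at the reactant end of the path at ωB97M-V/def2-TZVP//B3LYP-D3(BJ)/def2-SVP in the gas phase that comes to 13.7 kcal/mol.

Then the method. Suppose the geometries stay as they are and the energy alone is recomputed: what height does each method give? On the geometries optimised at B3LYP-D3(BJ)/def2-SVP, the saddle point's and those of the minima on both sides, the barrier in electronic energy above the reactant at its lowest located minimum in the gas phase comes to 13.4 kcal/mol at B3LYP-D3(BJ)/def2-SVP, 13.8 kcal/mol at B3LYP-D3(BJ)/def2-TZVP, 14.6 kcal/mol at M06-2X/6-31G(d), 14.6 kcal/mol at ωB97X-D/def2-SVP and 13.7 kcal/mol at ωB97M-V/def2-TZVP.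

Each of these can be held against the level of the geometries themselves. One comparison stays with the same functional: in electronic energy in the gas phase, the change from B3LYP-D3(BJ)/def2-SVP to B3LYP-D3(BJ)/def2-TZVP//B3LYP-D3(BJ)/def2-SVP moves the barrier, counted from the reactant at its lowest located minimum, by 0.4 kcal/mol, which counts as about the same. A second brings in another functional: in electronic energy in the gas phase, the change from B3LYP-D3(BJ)/def2-SVP to M06-2X/6-31G(d)//B3LYP-D3(BJ)/def2-SVP raises the barrier, counted from the reactant at its lowest located minimum, by 1.3 kcal/mol. A third keeps the basis set: in electronic energy in the gas phase, the change from B3LYP-D3(BJ)/def2-SVP to ωB97X-D/def2-SVP//B3LYP-D3(BJ)/def2-SVP raises the barrier, counted from the reactant at its lowest located minimum, by 1.2 kcal/mol.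

That leaves the question of where the step leads. The ring closure has a reaction energy in electronic energy between the minima at the two ends of the path at ωB97M-V/def2-TZVP//B3LYP-D3(BJ)/def2-SVP in the gas phase that comes to -23.1 kcal/mol. The path also has a reaction energy in electronic energy between the minima at the two ends of the path at B3LYP-D3(BJ)/def2-SVP in the gas phase that comes to -17.0 kcal/mol.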